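Bonds to make and break in `C/[CH:7]=[S+:1]/[O-:2].O=C(C1CC1)[CH:6]=[CH2:8]>>C[C@@H:7]1[S:1][O:2][CH2:8][C@H:6]1C(=O)C1CC1`: C7-C6 and O2-C8 form, C7-S1 drops to a single bond, C6-C8 drops to a single bond, and nothing breaks outright. S1-O2 is drawn as a single bond on both sides of the arrow.

The step drawn here, read from left to right, is a 1,3-dipolar cycloaddition of a sulfine (a thiocarbonyl oxide) to an alkene.

Note the partners. The sulfine is `C/[CH:7]=[S+:1]/[O-:2]`. C7 bears one methyl group and one hydrogen and has a double bond to S1. S1 has the formal positive charge and O2, its only other neighbour, has the formal negative charge. So the three atoms run C7, S1, O2 in a row, and the two ends, C7 and O2, are the atoms that take up new bonds.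

The alkene is `[CH2:8]=[CH:6]C(=O)C1CC1`, a vinyl ketone with a cyclopropyl group on the carbonyl carbon. C6 is the alkene carbon attached to the carbonyl carbon, and it bears one hydrogen. C8 is the methylene end, with two hydrogens. The carbonyl group and the three-membered ring take no part in the bond changes as drawn.

The pairing to keep straight: C7 goes onto C6, the carbon carrying the ketone, and O2 goes onto C8, the methylene end. At the saddle point, C7, S1, O2, C8 and C6 form a ring of five atoms, and the transition state is exo, with the ketone's carbonyl group s-trans to the reacting C6-C8 double bond.

The product `C[C@@H:7]1[S:1][O:2][CH2:8][C@H:6]1C(=O)C1CC1` has a new five-membered ring containing a sulfur-oxygen link. S1 and O2 are now neutral, C7 keeps its methyl group, C6 keeps its ketone, and both carbons are stereocentres as drawn.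

Electronic energies in the gas phase, barriers from the separated molecules; both levels on geometries from B3LYP-D3(BJ)/def2-SVP.

-9.5 kcal/mol: by so much this step's barrier moves from B3LYP/def2-SVP, 13.5 kcal/mol, to B3LYP-D3(BJ)/def2-SVP, 4.0 kcal/mol.

Eight of ten of the 423 steps of its class computed alike show a move between -12.4 kcal/mol and -8.1 kcal/mol, with a median of -10.3 kcal/mol: this step lies inside that span.

For a next step of this class computed alike: add the class's median to the barrier at B3LYP/def2-SVP and allow for 2.2 kcal/mol: so near the sum came to the barrier at B3LYP-D3(BJ)/def2-SVP in eight of ten or more of these steps.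

This step's own sum, 3.2 kcal/mol, misses its barrier at B3LYP-D3(BJ)/def2-SVP by 0.8 kcal/mol: within the allowance. A basis as small as def2-SVP describes oxidised sulfur poorly. This step's barrier is better taken from ωB97M-V/def2-TZVP, which on the same geometries gives 15.4 kcal/mol.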